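I start with the drawing. One partner is `C/[N+:8]([O-:9])=[CH:1]/c1ccccc1Cl`. C1 is double-bonded to N8. C1 also carries one hydrogen and a phenyl ring, with a chlorine on the ring carbon next to the attachment point. N8 carries a methyl group and O9, with a formal plus on N8 and a formal minus on O9.

The other partner is `C[C:3]#[C:7]CC#N`. C3 and C7 are joined by a triple bond. C3 carries a methyl group. C7 carries the cyanomethyl group, a methylene ending in the cyano group.

Now the reacting atoms. C1 and O9 each have to bond to one of C3 and C7. I count exactly two pairings.

Path 2 is `C/[N+:8]([O-:9])=[CH:1]/c1ccccc1Cl.C[C:3]#[C:7]CC#N>>C[N:8]1[O:9][C:3](C)=[C:7](CC#N)[C@@H:1]1c1ccccc1Cl`. Here C1-C7 forms and O9-C3 forms. Path 1 is `C/[N+:8]([O-:9])=[CH:1]/c1ccccc1Cl.C[C:3]#[C:7]CC#N>>C[N:8]1[O:9][C:7](CC#N)=[C:3](C)[C@@H:1]1c1ccccc1Cl`. Here C1-C3 forms and O9-C7 forms. In both, C1-N8 drops to a single bond, and C3 and C7 end up joined by a double bond. Each product ring has five atoms: C1, N8, O9, C3 and C7. The bonds differ, and the groups change places with them. In path 2 the methyl-bearing carbon is bonded to O9. In path 1 the cyanomethyl-bearing carbon is.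

What would one expect from the structures alone? The forecaster reasoned that C1 was the heavily loaded end of the dipole. It reasoned that O9 was the open end. It reasoned that the cyanomethyl group on C7 was the larger of the two alkyne substituents. The less loaded pairing would join C1 to C3 and O9 to C7. The forecaster reasoned that the cyano group would pull electron density through the methylene. The forecaster supposed that this pull should leave C7 slightly more electrophilic than C3, which is probably mistaken: such a pull usually makes the far carbon, here C3, the more electrophilic one. The forecaster thought that the electron-rich oxygen O9 would be matched to C7. Both lines of thought would lead to path 1. The forecaster expected that path 1 would have the lower barrier. It also guessed a figure for the gap by which path 1 would lie below path 2.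

Now the barriers. Unless the sentence names something else, read every energy as electronic energy at ωB97M-V/def2-TZVP on geometries from B3LYP-D3(BJ)/def2-SVP in the gas phase and every barrier as measured from the separated molecules. The blind forecast that path 1 would have the lower barrier does not hold: the barrier in electronic energy above the separated molecules at ωB97M-V/def2-TZVP//B3LYP-D3(BJ)/def2-SVP in the gas phase on path 1, 14.0 kcal/mol, is higher than that on path 2, 12.6 kcal/mol. Now the size of the gap: the blind forecast of 1.5 kcal/mol for the gap by which path 1 would lie below the other, both barriers taken in electronic energy above the separated molecules at ωB97M-V/def2-TZVP//B3LYP-D3(BJ)/def2-SVP in the gas phase, came out 2.9 kcal/mol too large.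

Next I walk up to each saddle point. At each one the reacting atoms form a ring of five atoms. What do the two new contacts look like? For the pairing with C7 on C1, the optimised structure has lengths of 2.21 Å for C1-C7 and 2.05 Å for O9-C3 at the transition state of path 2. For the pairing with C3 on C1, the calculation finds lengths of 2.23 Å for C1-C3 and 2.02 Å for O9-C7 at the transition state of path 1.

Time to commit on the fork. Path 2 is favoured over path 1, of the paths computed. In the calculation, the barrier in electronic energy above the separated molecules at ωB97M-V/def2-TZVP//B3LYP-D3(BJ)/def2-SVP in the gas phase of path 1 lies 1.4 kcal/mol above that of path 2.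

I need a yardstick for the next question. By bond order is meant the Wiberg bond order in the IAO basis, at B3LYP-D3(BJ)/def2-SVP. How far along are the two saddle points? The transition state is early in both paths. Set side by side, the two paths are about the same in the mean share of their change in bond order that the two forming bonds have made and the synchronicity, all at the transition state.

Then the far side of each saddle point. Path 2 ends at `CC1=C(CC#N)[C@H](c2ccccc2Cl)N(C)O1`, and path 1 ends at `CC1=C(CC#N)ON(C)[C@H]1c1ccccc1Cl`. I compare the two ends directly. The reaction energy in electronic energy between the separate, relaxed molecules of the two sides at ωB97M-V/def2-TZVP//B3LYP-D3(BJ)/def2-SVP in the gas phase on path 1, -49.0 kcal/mol, is higher than that on path 2, -51.6 kcal/mol.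

A final look at the two barriers, on the level of the geometries: the barrier in electronic energy above the separated molecules at B3LYP-D3(BJ)/def2-SVP in the gas phase on path 2, 7.9 kcal/mol, is lower than that on path 1, 9.3 kcal/mol.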